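`[BH3-:8][NH3+:3].C[C:7](C)=[N:9]c1cccc(F)c1>>[BH2:8][NH2:3].C[CH:7](C)[NH:9]c1cccc(F)c1`

`[BH3-:8][NH3+:3].C[C:7](C)=[N:9]c1ccc(C#N)cc1>>[BH2:8][NH2:3].C[CH:7](C)[NH:9]c1ccc(C#N)cc1`

The two reactions drawn here belong to one class: read from left to right, each is a transfer of two hydrogens from an amine borane to an imine.

What stays the same in the 3-fluorophenyl member and the 4-cyanophenyl member is the hydrogen source and the reacting end of the imine. The amine borane is a small molecule: B8 and N3 are joined by a single bond, each carries three hydrogens, and the formal charges are minus on B8 and plus on N3. In the imine, C7 carries two methyl groups and is double-bonded to N9, and N9 carries a benzene ring. In both reactions, B8-H8 and H3-N3 break. H8-C7 and H3-N9 form, and C7-N9 drops to a single bond. The one change is the group on that ring. The 3-fluorophenyl member has a fluorine meta to the ring carbon bonded to N9, and the 4-cyanophenyl member has a cyano group para to it. Neither group stands on a reacting atom or next to one: the ring carbon lies between N9 and the group's own ring position. The products are the boron-nitrogen molecule with two hydrogens left on B8 and two on N3, and a secondary amine. In that amine, N9 holds the former H3, the ring and C7, and C7 holds the former H8 and the two methyl groups.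

At 1.0 kcal/mol or less a gap counts as too close to call; the two barriers have one kind of zero: the separated molecules; the numbers compared are electronic energies in the gas phase; each structure is the one optimised at B3LYP-D3(BJ)/def2-SVP, whatever the level of its energy.

The 3-fluorophenyl member comes to a barrier of 10.9 kcal/mol at M06-2X/def2-TZVP, the 4-cyanophenyl member to one of 12.6 kcal/mol, a gap of 1.7 kcal/mol with the 3-fluorophenyl member as the lower.

At ωB97M-V/def2-TZVP one finds a barrier of 12.6 kcal/mol for the 3-fluorophenyl member and of 14.7 kcal/mol for the 4-cyanophenyl member: the 3-fluorophenyl member has the lower one, by 2.1 kcal/mol.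

The barriers move by +1.7 kcal/mol for the 3-fluorophenyl member and by +2.1 kcal/mol for the 4-cyanophenyl member between M06-2X/def2-TZVP and ωB97M-V/def2-TZVP; taken as the 4-cyanophenyl member's barrier less the 3-fluorophenyl member's, the gap is +1.7 kcal/mol at M06-2X/def2-TZVP and +2.1 kcal/mol at ωB97M-V/def2-TZVP, a move of 0.4 kcal/mol.

Taking the counted pairs of the class together, 148 pairs of 122 reactions, a gap moves by 0.3 kcal/mol in the median where a barrier moves by 1.8 kcal/mol (sizes alone), and by 0.6 kcal/mol or less in eight pairs of ten; 90 of the pairs have a gap that is called at M06-2X/def2-TZVP: at ωB97M-V/def2-TZVP the order is kept in 80 of these, turned round in none and too close to call in 10; this pair is among those counted.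

As for a further pair of this class, the gap at ωB97M-V/def2-TZVP is usually found within 0.6 kcal/mol of the gap at M06-2X/def2-TZVP; the barriers themselves move at least twice as far: 1.8 kcal/mol in the median against 0.3 kcal/mol; these numbers leave aside how near either level comes to the truth.

This pair's gap moves by 0.4 kcal/mol, within the 0.6 kcal/mol that eight of ten keep; the 3-fluorophenyl member has the lower barrier at M06-2X/def2-TZVP and at ωB97M-V/def2-TZVP alike: the order holds.

How often such an estimate holds was counted on some computed cases of the class; for further cases it may hold less often.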